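Let's stand at the board and begin with the drawing. Selenium carries a methyl group and a six-membered ring, joined at the ring carbon next to the ring nitrogen. In the other partner, a methyl group sits on a carbonyl carbon, and the chain runs on through two oxygens to a hydrogen. With labels, the step is `C[Se:1]c1ccccn1.C[C:4](=[O:3])[O:2][OH:9]>>C[Se@:1](c1ccccn1)=[O:9].C[C:4]([OH:3])=[O:2]`.

The step drawn here, read from left to right, is an oxidation of a selenide to the selenoxide by a peracid.

Now we read the changes from the structures. O9 stands between O2 and H9 in the peracid and on Se1 in the product. So Se1-O9 forms, while O9-O2 breaks and O9-H9 breaks. H9 ends up on O3, so H9-O3 forms. C4-O3 drops to a single bond, and O2-C4 rises to a double bond.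

The saddle point and the minima on both sides come from an optimisation at B3LYP-D3(BJ)/def2-SVP. Every other level here is a single point on those geometries. How high is the barrier of this step? What reaction energy goes with it? And how far do these two numbers differ from level to level?

Barriers are counted from the complex of the two partners; unless something else is named they are given in electronic energy, in the gas phase, at B3LYP-D3(BJ)/def2-SVP.

We start with the geometry's own level, where the calculation places a barrier in electronic energy above the complex of the two partners at B3LYP-D3(BJ)/def2-SVP in the gas phase that comes to 12.8 kcal/mol. Beside it we write a reaction energy of -36.7 kcal/mol in electronic energy between the minima at the two ends of the path at B3LYP-D3(BJ)/def2-SVP in the gas phase.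

Next we keep the basis set and leave out the dispersion term. The board now holds a barrier in electronic energy above the complex of the two partners at B3LYP/def2-SVP//B3LYP-D3(BJ)/def2-SVP in the gas phase that comes to 10.3 kcal/mol. The second entry in that row is a reaction energy of -37.3 kcal/mol in electronic energy between the minima at the two ends of the path at B3LYP/def2-SVP//B3LYP-D3(BJ)/def2-SVP in the gas phase. At B3LYP-D3(BJ)/def2-SVP, in electronic energy, the D3(BJ) dispersion term raises the barrier, counted from the complex of the two partners, by 2.5 kcal/mol.

Then we put the dispersion term back and change the basis set. Here we note a barrier in electronic energy above the complex of the two partners at B3LYP-D3(BJ)/6-31G(d)//B3LYP-D3(BJ)/def2-SVP in the gas phase that comes to 11.5 kcal/mol, and with it a reaction energy of -34.4 kcal/mol in electronic energy between the minima at the two ends of the path at B3LYP-D3(BJ)/6-31G(d)//B3LYP-D3(BJ)/def2-SVP in the gas phase. Set against B3LYP-D3(BJ)/def2-SVP, B3LYP-D3(BJ)/6-31G(d)//B3LYP-D3(BJ)/def2-SVP lowers the barrier, counted from the complex of the two partners, by 1.3 kcal/mol, both in electronic energy in the gas phase.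

We stay on that basis set and change the functional. The new row opens with a barrier in electronic energy above the complex of the two partners at M06-2X/6-31G(d)//B3LYP-D3(BJ)/def2-SVP in the gas phase that comes to 24.3 kcal/mol. It closes with a reaction energy of -32.2 kcal/mol in electronic energy between the minima at the two ends of the path at M06-2X/6-31G(d)//B3LYP-D3(BJ)/def2-SVP in the gas phase. Set against B3LYP-D3(BJ)/def2-SVP, M06-2X/6-31G(d)//B3LYP-D3(BJ)/def2-SVP raises the barrier, counted from the complex of the two partners, by 11.5 kcal/mol, both in electronic energy in the gas phase.

Two levels remain, and they share a basis set. The first of them contributes a barrier in electronic energy above the complex of the two partners at ωB97X-D/def2-TZVP//B3LYP-D3(BJ)/def2-SVP in the gas phase that comes to 19.9 kcal/mol, alongside a reaction energy of -41.7 kcal/mol in electronic energy between the minima at the two ends of the path at ωB97X-D/def2-TZVP//B3LYP-D3(BJ)/def2-SVP in the gas phase. Set against B3LYP-D3(BJ)/def2-SVP, ωB97X-D/def2-TZVP//B3LYP-D3(BJ)/def2-SVP raises the barrier, counted from the complex of the two partners, by 7.1 kcal/mol, both in electronic energy in the gas phase.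

The final row has a barrier in electronic energy above the complex of the two partners at ωB97M-V/def2-TZVP//B3LYP-D3(BJ)/def2-SVP in the gas phase that comes to 20.9 kcal/mol, alongside a reaction energy of -39.6 kcal/mol in electronic energy between the minima at the two ends of the path at ωB97M-V/def2-TZVP//B3LYP-D3(BJ)/def2-SVP in the gas phase. Set against B3LYP-D3(BJ)/def2-SVP, ωB97M-V/def2-TZVP//B3LYP-D3(BJ)/def2-SVP raises the barrier, counted from the complex of the two partners, by 8.1 kcal/mol, both in electronic energy in the gas phase.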